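The bonds to be made and broken are read from the labelled reaction `C[C:8]1=[CH:10][CH:4]=[C:7](c2ccccc2)[CH2:2][S:5](=O)(=O)[CH2:6]1>>C[C:8](/[CH:10]=[CH:4]\[C:7](c1ccccc1)=[CH2:2])=[CH2:6].O=[S:5]=O`: C2-S5 and C6-S5 break, and no new bond joins two atoms that were apart. The step drawn here, read from left to right, is a cheletropic loss of sulfur dioxide from a 2,7-dihydrothiepine 1,1-dioxide to a hexa-1,3,5-triene whose middle double bond is cis along the chain. The reactant is a seven-membered ring of six carbon atoms and one sulfur atom. S5 carries two oxygen atoms, each drawn with a double bond, and its two ring neighbours are the methylene carbons C2 and C6. C2 is joined to C7, which bears a phenyl group and is drawn with a double bond to C4. C6 is joined to C8, which bears a methyl group and is drawn with a double bond to C10. C4 and C10 each bear one hydrogen atom and are joined by a single bond. The two ring double bonds therefore form a conjugated diene, and it spans the ring from C7 to C8 on the side away from sulfur. Once S5 has left, the ring is open. C2-C7 rises to a double bond, C8-C6 rises to a double bond, and C4-C10 rises to a double bond, the middle one of the new triene. C7-C4 drops to a single bond, and C10-C8 drops to a single bond. C2 and C6 now stand as the two terminal methylene ends of the chain, and S5 bears its two oxygen atoms alone, as sulfur dioxide. The geometries come from B3LYP-D3(BJ)/def2-SVP; the barriers, electronic energies in the gas phase, count from the reactant at its lowest located minimum. 37.0 kcal/mol at M06-2X/def2-TZVP, 39.6 kcal/mol at ωB97M-V/def2-TZVP: this step's barrier moves by +2.6 kcal/mol between the two. Its class, 109 steps computed alike, has a median of +2.7 kcal/mol for that change, with eight of ten from +2.5 kcal/mol to +3.0 kcal/mol: this step lies inside that span. With the median of the class added, the barrier at M06-2X/def2-TZVP met the one at ωB97M-V/def2-TZVP within 0.3 kcal/mol in eight of ten or more of the counted steps; the same sum and allowance serve for a next step computed alike. If nothing is added, this step's barrier at M06-2X/def2-TZVP is 2.6 kcal/mol off the one at ωB97M-V/def2-TZVP; the sum with the median, 39.7 kcal/mol, is 0.1 kcal/mol off, within the allowance. The 109 steps counted include this step.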